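`C[C:4]#[N+:7][CH2-:1].CC(=O)[C:6](C)=[CH2:3]>>CC(=O)[C@@:6]1(C)[C:4](C)=[N:7][CH2:1][CH2:3]1`

`C[C:4]#[N+:7][CH2-:1].C[C:6](C1CC1)=[CH2:3]>>C[C:4]1=[N:7][CH2:1][CH2:3][C@:6]1(C)C1CC1`

One class holds both reactions shown: taken from left to right as drawn, either one is a 1,3-dipolar cycloaddition of a nitrile ylide to an alkene.

One group separates these two reactions: the acetyl member has an acetyl group on C6 where the cyclopropyl member has a cyclopropyl group. Each left-hand side holds two separate molecules. One is the nitrile ylide, with its negatively charged methylene carbon C1 bonded to the positively charged nitrogen N7, and N7 triply bonded to C4. The other is the alkene, whose terminal methylene carbon C3 is double-bonded to C6. Each right-hand side is a single molecule with a five-membered ring. That ring runs from C6 to C4, on to N7, C1 and C3, and back to C6. Two bonds form, C4-C6 and C1-C3. C6-C3 drops to a single bond. The carbon-nitrogen triple bond of the ylide is a double bond on the right-hand side, and the formal charges are gone. No link between two atoms is lost outright. The changed group sits directly on C6, an atom whose bonds change: on the left-hand side on a carbon of the alkene double bond, on the right-hand side on the ring carbon that carries the new bond to C4.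

Only the medium changes; the reaction energies stay electronic and at B3LYP-D3(BJ)/def2-SVP; one definition serves both members: right-hand side less left-hand side, taken between the separate, relaxed molecules of the two sides; the same structures, those optimised in the gas phase, are used in both media; which member has the lower, that is the more negative, reaction energy is said only for differences above 1.0 kcal/mol.

The acetyl member has a reaction energy of -68.4 kcal/mol in the gas phase, the cyclopropyl member one of -69.1 kcal/mol: too close to call, the difference being 0.7 kcal/mol.

For the reaction energy in a conductor-like polarizable continuum model of acetonitrile the calculation returns -68.1 kcal/mol for the acetyl member and -69.2 kcal/mol for the cyclopropyl member; the difference comes to 1.1 kcal/mol, and the lower value belongs to the cyclopropyl member.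

Subtracting the acetyl member's reaction energy from the cyclopropyl member's gives the energy of a formal exchange: the cyclopropyl member's reaction forwards, the acetyl member's backwards.

The acetyl member's reaction energy shifts by +0.3 kcal/mol between the gas phase and the conductor-like model of acetonitrile; the cyclopropyl member's shifts by -0.1 kcal/mol; the difference was -0.7 kcal/mol and becomes -1.1 kcal/mol: a change of 0.4 kcal/mol.

From 176 reactions of this class 149 pairs were formed and counted: by size, reaction energies shift by 0.5 kcal/mol in the median and differences change by 0.4 kcal/mol; eight in ten differences change by no more than 0.6 kcal/mol; 115 pairs can be ranked in the gas phase, and in the conductor-like model of acetonitrile the ranking is unchanged in 111, reversed in none and lost, as too close, in 4; the pairs counted for the class include this pair.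

For a pair of the class that was not counted, no correction is applied: the difference in the gas phase is taken over in the conductor-like model of acetonitrile, and eight times out of ten that misses by 0.6 kcal/mol or less; the lower member stays the lower in 111 of 115 pairs that can be ranked; for a single reaction energy the median shift is 0.5 kcal/mol: above a difference's 0.4 kcal/mol, yet under twice that; the counts compare one setting with the other and give no verdict on the continuum model.

This pair's own difference changes by 0.4 kcal/mol between the two settings, within the rule's 0.6 kcal/mol; in the gas phase no lower member can be named, while in the conductor-like model of acetonitrile the cyclopropyl member lies lower.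

How often such an estimate holds was counted on some computed cases of the class; for further cases it may hold less often.

B3LYP-D3(BJ)/def2-SVP puts the gas-phase reaction energies too high: on the same geometries ωB97M-V/def2-TZVP gives -75.5 kcal/mol for the acetyl member and -76.4 kcal/mol for the cyclopropyl member.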